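Groups first, straight from the labelled drawing: `C[C:5]([CH3:9])=[CH:7]/[C:1](C)=[N:3]/c1ccccc1Cl>>C[C:5](=[CH2:9])/[CH:7]=[C:1](/C)[NH:3]c1ccccc1Cl`.

As drawn, from left to right, this step is a [1,5] sigmatropic shift of hydrogen from a methyl group, cis to the imine carbon and facing the lone pair of nitrogen, to the nitrogen of a 1-azadiene, giving a dienamine.

On the left stands one neutral open-chain molecule, the azadiene `C[C:5]([CH3:9])=[CH:7]/[C:1](C)=[N:3]/c1ccccc1Cl`. Its backbone holds two double bonds, C1-N3 and C5-C7, joined through the single bond C7-C1. N3 carries a chlorophenyl ring, with the chlorine on the ring carbon ortho to the one bound to N3. C1 carries a methyl group of its own. C7 carries one hydrogen. C5 carries two methyl groups, and C9 is the carbon of the one that holds H9. On the right stands one neutral open-chain molecule again, the dienamine `[CH2:9]=[C:5](C)/[CH:7]=[C:1](/C)[NH:3]c1ccccc1Cl`. Its nitrogen N3 now bears the former H9 next to the chlorophenyl ring, and C9 is a methylene end on C5. The two ends of the five-atom chain C9, C5, C7, C1, N3 are the atoms that exchange H9. One bond is new on the product side: H9-N3. One bond is gone: H9-C9. Along the chain, C9-C5 rises to a double bond. C7-C1 rises to a double bond as well. C5-C7 drops to a single bond. C1-N3 drops to a single bond too, which leaves N3 with three single bonds.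

The two reaction energies told here are taken between the reactant and the product, each at its lowest located minimum, as the product side's energy less the reactant side's; in this class one molecule becomes another; energies, geometries and harmonic frequencies alike come from B3LYP-D3(BJ)/def2-SVP, gas phase; free energies are for ideal gases at 298.15 K, each species at 1 atm; the entropy term of a correction is minus that temperature times the change of entropy, so a loss of entropy gives it a plus sign.

This step's reaction energy is 4.1 kcal/mol in electronic energy and 5.5 kcal/mol in free energy: a correction of +1.4 kcal/mol.

The entropy term alone comes to +0.8 kcal/mol: as many molecules leave as entered, and what changes is mostly vibration; zero-point energy and thermal enthalpy make up the other +0.6 kcal/mol of the correction.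

For the 17,607 computed steps of whatever class in which one molecule becomes another, the largest with 26 non-hydrogen atoms, the corrections have +0.1 kcal/mol as their median, and four in five of them lie from -1.6 kcal/mol to +3.1 kcal/mol; so the rule by the count of molecules reads, for a step of no known class: its electronic reaction energy unchanged, with 3.0 kcal/mol as the margin.

+1.1 kcal/mol is the median correction of 193 counted steps of this one class; four in five of them lie from +0.3 kcal/mol to +1.9 kcal/mol; the step told here stands inside that range.

For a further step of the class: add 1.1 kcal/mol to its electronic reaction energy to obtain the one in free energy; margin 0.8 kcal/mol, that range's farthest reach from its median, which covers at least four in five of the counted steps; neither margin says how accurate a reaction energy is at this level: each measures the spread of the correction; a class whose margin is over half of its median (0.8 kcal/mol on 1.1 kcal/mol) settles the correction's sign in four cases of five and leaves its size between +0.3 kcal/mol and +1.9 kcal/mol: the sign carries over, the amount does not.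

On this step the rule by the count of molecules adds nothing: 4.1 kcal/mol against 5.5 kcal/mol computed, 1.4 kcal/mol apart, inside the count's margin of 3.0 kcal/mol.

Worked with the class's median, 4.1 kcal/mol plus 1.1 kcal/mol comes to 5.2 kcal/mol, which lies 0.3 kcal/mol from the computed 5.5 kcal/mol, inside the class's margin of 0.8 kcal/mol; on this step the class's rule is the closer of the two.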